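What exactly do we mean by the barrier of this step, and how high is it?

Good question, and the place to begin is the drawing: `Br[c:1]1o[cH:7][cH:3][cH:4]1.CC(=O)OC[CH:6]=[O:5]>>CC(=O)OC[C@H:6]1[C@H:7]2O[C@:1](Br)([CH:4]=[CH:3]2)[O:5]1`. On the furan ring, bromine sits on C1, right beside the ring oxygen, and C7, the other carbon bonded to that oxygen, carries a hydrogen. C3 and C4 complete the five-membered ring. On the other partner, C6 is the aldehyde carbon, double-bonded to O5, and it bears a hydrogen and the acetoxymethyl group.

Now compare the two sides. C7-C6 forms, C1-O5 forms, C6-O5 drops to a single bond, and C3-C4 rises to a double bond. C7-C3 and C4-C1 each drop to a single bond. The ring oxygen of the furan ends up as a bridge. At the transition state the reacting atoms form a ring of six atoms, and the path taken here is the exo one.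

The step drawn here, read from left to right, is a hetero-Diels-Alder reaction of a diene with a heterodienophile.

The forecaster reasoned that the furan would have to surrender its aromatic stabilization. It expected the carbonyl to give up a strong pi bond as well. The forecaster thought that a carbonyl should be a poor partner for a furan. It reasoned that the two new bonds would repay the aromatic loss only in part. It expected some stabilization at C1 from the three electronegative substituents there. The barrier should be set by that incomplete repayment. Overall the reaction should run downhill, since two new single bonds would replace one pi bond and a weakened aromatic circuit.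

Now we have to say what kind of number is meant. For everything that follows, energies are given in electronic energy at ωB97M-V/def2-TZVP//B3LYP-D3(BJ)/def2-SVP in the gas phase and a barrier is counted from the separated molecules, unless something else is named. The calculation gives a 23.2 kcal/mol barrier at ωB97M-V/def2-TZVP//B3LYP-D3(BJ)/def2-SVP in the gas phase, in electronic energy, above the separated molecules. As to the height of that saddle point, the blind forecast of 28.0 kcal/mol for the barrier in electronic energy above the separated molecules at ωB97M-V/def2-TZVP//B3LYP-D3(BJ)/def2-SVP in the gas phase turned out 4.8 kcal/mol too high.

The same saddle point can carry other numbers. Keep the geometries and change only the level of theory. With the saddle point and the minima on both sides kept as optimised at B3LYP-D3(BJ)/def2-SVP, the barrier in electronic energy above the separated molecules in the gas phase comes to 20.8 kcal/mol at B3LYP-D3(BJ)/def2-SVP, 21.1 kcal/mol at M06-2X/6-31G(d), 25.1 kcal/mol at M06-2X/def2-TZVP, 17.6 kcal/mol at PBE0-D3(BJ)/def2-SVP and 23.2 kcal/mol at ωB97M-V/def2-TZVP.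

Take each shift in turn, against the level that produced the geometries. With B3LYP-D3(BJ)/def2-SVP as the reference, M06-2X/6-31G(d)//B3LYP-D3(BJ)/def2-SVP moves the barrier, counted from the separated molecules, by no more than 0.3 kcal/mol, in electronic energy in the gas phase: the two values count as about the same. Next, with B3LYP-D3(BJ)/def2-SVP as the reference, M06-2X/def2-TZVP//B3LYP-D3(BJ)/def2-SVP gives a barrier, counted from the separated molecules, that is 4.3 kcal/mol higher, in electronic energy in the gas phase. Then, with B3LYP-D3(BJ)/def2-SVP as the reference, PBE0-D3(BJ)/def2-SVP//B3LYP-D3(BJ)/def2-SVP gives a barrier, counted from the separated molecules, that is 3.2 kcal/mol lower, in electronic energy in the gas phase.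

Where does the step lead? It ends at `CC(=O)OC[C@@H:6]1[O:5][C@@:1]2(Br)[CH:4]=[CH:3][C@@H:7]1O2`, the bridged bicycle with bromine still on C1. The calculation arrives at a reaction energy of -2.8 kcal/mol at ωB97M-V/def2-TZVP//B3LYP-D3(BJ)/def2-SVP in the gas phase, in electronic energy, between the separate, relaxed molecules of the two sides. The blind forecast of -6.0 kcal/mol for the reaction energy in electronic energy between the separate, relaxed molecules of the two sides at ωB97M-V/def2-TZVP//B3LYP-D3(BJ)/def2-SVP in the gas phase turned out 3.2 kcal/mol too low. The path shows a reaction energy of 2.6 kcal/mol at ωB97M-V/def2-TZVP//B3LYP-D3(BJ)/def2-SVP in the gas phase, in electronic energy, between the minima at the two ends of the path. The geometry's level returns a reaction energy of 9.1 kcal/mol at B3LYP-D3(BJ)/def2-SVP in the gas phase, in electronic energy, between the minima at the two ends of the path.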